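In the reaction as drawn, `COC(=O)[C@@H]1[C@@H](C(C)C)[C@H:8]2[CH:1]=[N:4][C@@H:2]1[N:6]=[N:5]2>>COC(=O)[C@@H]1[C@@H](C(C)C)[CH:8]=[CH:1][N:4]=[CH:2]1.[N:5]#[N:6]`, C8 and C2 each carry one hydrogen, the unlabelled ring carbon next to C8 carries an isopropyl group, and the unlabelled ring carbon next to C2 carries a methyl ester group.

The step drawn here, read from left to right, is a retro-Diels-Alder loss of dinitrogen from the bicyclic adduct of an azine and an alkene.

On the left stands a single molecule, a bicycle with C8 and C2 as its bridgeheads. Three bridges join these two atoms. One is C1 and N4, linked by a double bond, with one hydrogen on C1 and none on N4. Another is N5 and N6, also linked by a double bond, with N5 bonded to C8 and N6 bonded to C2; neither nitrogen carries a hydrogen or any other group. The third is the pair of unlabelled carbons that hold the isopropyl and ester groups. Any two of the bridges close a six-membered ring.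

On the right stand two molecules. One is dinitrogen, made up of N5 and N6. The other is a monocycle of five carbons and one nitrogen, N4.

Two bonds break: C8-N5 and C2-N6. No bond joins two atoms that were apart on the left. N5-N6 rises to a triple bond. C8-C1 rises to a double bond, and C2-N4 rises to a double bond, while N4-C1 drops to a single bond. C8 and C2 are stereocentres as drawn on the left; on the right, each is a doubly bonded carbon with one hydrogen.

The comparison is of electronic energies in the gas phase; the geometries come from B3LYP-D3(BJ)/def2-SVP and stay the same at both levels; a reaction energy is the difference between the separate, relaxed molecules of the two sides.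

This step's reaction energy reads -35.2 kcal/mol at B3LYP/def2-SVP and -29.5 kcal/mol at B3LYP-D3(BJ)/def2-SVP: a shift of +5.7 kcal/mol.

Among the 538 steps counted for this class, the median shift is +5.4 kcal/mol, with eight of ten between +4.8 kcal/mol and +5.9 kcal/mol; this step, one of those counted, lies inside that span.

On a further step of the class, add 5.4 kcal/mol to its reaction energy at B3LYP/def2-SVP to estimate the one at B3LYP-D3(BJ)/def2-SVP, with a margin of 0.6 kcal/mol (how far that span reaches from its median); it is the shift's spread that the margin measures: how near either level comes to the true value is another matter.

On this step: -35.2 kcal/mol plus 5.4 kcal/mol gives -29.8 kcal/mol; at B3LYP-D3(BJ)/def2-SVP the calculation gives -29.5 kcal/mol, a gap of 0.3 kcal/mol, inside the margin.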